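Start at the reactant end, where every bond is still as drawn. One molecule is `CC[C:8]#[N+:4][O-:1]`: an ethyl group on C8, C8 triply bonded to N4, and N4 carrying a positive formal charge beside the negative one on O1. The other is `C[C:9](F)=[CH2:7]`: a double bond between C7, a methylene end, and C9, which bears a methyl group and a fluorine. The product is `CC[C:8]1=[N:4][O:1][C@:9](C)(F)[CH2:7]1`, a five-membered ring.

What has to happen to get from one drawing to the other? C8-C7 forms and O1-C9 forms. C8-N4 drops to a double bond, and C7-C9 drops to a single bond. The reacting atoms O1, N4, C8, C7 and C9 make up a ring of five atoms at the transition state.

The drawings say nothing beyond that, and a sceptic has to list what is still open. Where on the path does the top of the barrier lie? How long are the two new bonds there, and how much bonding do they carry? Do the two change together or one after the other? How high is the climb, and does the height depend on the method?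

Two conventions must be fixed, or the numbers mean nothing. For the energies, the level is B3LYP-D3(BJ)/def2-SVP in the gas phase and the energies are given in electronic energy, unless something else is named; a barrier is counted from the complex of the two partners. For the bonding, bond orders are Wiberg bond orders in the IAO basis.

Now to the saddle point, where the things to look at are the two gaps, from C8 to C7 and from O1 to C9. According to the computed path, at 27% of the stretch of the path in which the bonds change the electronic energy at B3LYP-D3(BJ)/def2-SVP in the gas phase is 17.7 kcal/mol above the complex of the two partners, with C8-C7 at 2.21 Å (bond order 0.29), O1-C9 at 2.39 Å (0.18).

How much is that height worth as a number? The path's own level yields a barrier in electronic energy above the complex of the two partners at B3LYP-D3(BJ)/def2-SVP in the gas phase that comes to 17.7 kcal/mol. A second method on the same geometry returns a barrier in electronic energy above the complex of the two partners at ωB97M-V/def2-TZVP//B3LYP-D3(BJ)/def2-SVP in the gas phase that comes to 19.7 kcal/mol.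

A single point of the path cannot tell a sequence, and the question of order needs the whole course of both bonds. On that question, along the path C8-C7 changes before O1-C9.

What remains to be checked is the product end. There the ring is the thing to inspect: the carbon-carbon link, the link from oxygen to the carbon that bears fluorine, and the energy relative to the starting complex. In the calculation, at 97% of the stretch of the path in which the bonds change the electronic energy at B3LYP-D3(BJ)/def2-SVP in the gas phase is 34.9 kcal/mol below the complex of the two partners, with C8-C7 at 1.53 Å (bond order 0.99), O1-C9 at 1.58 Å (0.85).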